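Here is the step, and you start with the groups at its reacting atoms: `CC(=O)[C:5]#[N+:8][S-:7].CO[C@@H](C)[CH:1]=[O:4]>>CO[C@@H](C)[C@@H:1]1[S:7][N:8]=[C:5](C(C)=O)[O:4]1`. What sits on C5? An acetyl group, joined through its carbonyl carbon. And on C1? One hydrogen and a stereocentre carbon that bears a methoxy group, a methyl group and a hydrogen. As drawn, from left to right, this step is a 1,3-dipolar cycloaddition of a nitrile sulfide to a carbonyl group. On the left you have two molecules. One is the nitrile sulfide, a chain of C5, N8 and S7, with a formal plus charge on N8 and a formal minus charge on S7. The other is the aldehyde, with C1 doubly bonded to O4. On the right stands one molecule, and it holds a five-membered ring. Which bonds are new? C5-O4 forms, and S7-C1 closes the ring. Which are gone? As drawn, no pair of atoms comes apart; O4-C1 drops to a single bond, and C5-N8, triple on the left, is double on the right. What has become of the formal charges? The product is drawn without them. C1 now carries O4, S7, its hydrogen and the side-chain carbon, and the drawing gives it a defined configuration. Both levels are run on one set of geometries, from B3LYP-D3(BJ)/def2-SVP; electronic energies in the gas phase are used throughout; each reaction energy is taken between the separate, relaxed molecules of the two sides. From B3LYP-D3(BJ)/def2-SVP to B3LYP-D3(BJ)/def2-TZVP this step's reaction energy goes from -37.8 kcal/mol to -34.1 kcal/mol; that is a shift of +3.7 kcal/mol. Within the class, over 63 counted steps, the same change of level shifts the reaction energy by +2.9 kcal/mol in the median, by +2.2 kcal/mol to +3.5 kcal/mol in eight of ten; this step is among those counted and lies over that span. For a further step of this class, the reaction energy at B3LYP-D3(BJ)/def2-TZVP is estimated as the one at B3LYP-D3(BJ)/def2-SVP plus 2.9 kcal/mol, with a margin of 0.7 kcal/mol (how far the span above reaches from its median); it is the shift's spread that the margin measures: how near either level comes to the true value is another matter. Worked on this step, -37.8 kcal/mol plus 2.9 kcal/mol makes -34.9 kcal/mol; the calculation at B3LYP-D3(BJ)/def2-TZVP has -34.1 kcal/mol; 0.8 kcal/mol apart, outside the margin. With the geometries unchanged, a better level, ωB97M-V/def2-TZVP, gives this step a reaction energy of -45.8 kcal/mol.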